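A: Let us read the reactant `C[C:8](O)([C:5](N)=[C:3]=O)[CH3:6]` as drawn. C8 carries a hydroxyl group and two methyl groups, one of them C6, and it is bonded to C5. C5 bears an amino group and is doubly bonded to C3, the ketene carbon, which is doubly bonded to oxygen.

B: And the product?

A: It is `C/[C:8](O)=[C:5](/N)[C:3](=O)[CH3:6]`. There the methyl carbon C6 sits on C3, which is now an acetyl carbon. C8 keeps its hydroxyl group and its other methyl group.

B: Which bonds change, then?

A: C6-C8 breaks. C6-C3 forms. C5-C3 drops to a single bond, and C5-C8 rises to a double bond. The reacting atoms C6, C8, C5 and C3 make a ring of four atoms at the transition state.

B: What would one say about the barrier from the drawing alone?

A: The forecaster reasoned that a shift of an alkyl group of this kind should be electronically disfavoured and costly. It thought that the hydroxyl group on C8 would help to release the methyl group, and, mistakenly, that the amino group on C5 would stabilise positive character on the migrating carbon; the amino group is neither bonded to that carbon nor conjugated with it. The forecaster judged C3 to be an excellent acceptor. With a product expected to be much more stable, the barrier should come out under that of an unactivated methyl shift, though it was not expected to be easy.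

B: And the geometry?

A: The forecaster argued that a strongly stabilised product should keep the forming bond long at the saddle point, while the breaking bond would already be stretched beyond a normal single bond. It concluded that the breaking bond would be further along than the forming one by change in bond order.

B: What does the saddle point look like?

A: In the calculated geometry, C6-C3 at the transition state, 2.01 Å, is shorter than C6-C8, 2.21 Å.

B: How do the forecast lengths stand?

A: On the breaking bond: the blind forecast of 2.02 Å for C6-C8 at the transition state is 0.19 Å shorter than the calculated value. On the forming bond: the forecast of 2.08 Å for C6-C3 is 0.07 Å longer than the calculated value and counts as a hit.

B: Lengths alone say nothing on how much bonding there is. What is the measure?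

A: A word on that measure: the bond orders are of Wiberg's kind, in the IAO basis and the charges are IAO charges, at B3LYP-D3(BJ)/def2-SVP on the data set's geometries. The calculation gives a bond order of 0.36 for C6-C8 at the transition state and a bond order of 0.45 for C6-C3.

B: And as shares of each bond's change?

A: On each bond: C6-C8 stands at 64% of its change in bond order, and C6-C3 stands at 45% of its change in bond order. On the two changing bonds: the blind forecast that C6-C8 would be further along than C6-C3 at the transition state has the numbers leaning in its favour: they put C6-C8 ahead, though not by enough on every measure for a firm call.

B: What of the frame between C8 and C3?

A: The calculation gives a bond order of 1.40 for C5-C3 at the transition state and a bond order of 1.12 for C5-C8.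

B: Does the methyl carbon carry positive charge there?

A: The calculation finds C6 with a charge of -0.54 e, flanked by C3 with a charge of 0.35 e and C8 with a charge of 0.31 e.

B: Where does the saddle point stand between the two sides?

A: On the average: the two forming and breaking bonds have made 54% of their change in bond order on average. By the calculation, the saddle point is central.

B: Now the energies. What is the convention?

A: For all that comes now, barriers are counted from the reactant as the data set optimised it on its own; unless something else is named they are given in electronic energy, in the gas phase, at B3LYP-D3/TZVP. The RGD1 data set gives the energies, at B3LYP-D3/TZVP; ours, on the set's geometries, are the bond orders and charges, at B3LYP-D3(BJ)/def2-SVP; the set assigned the saddle point to this reaction with a trained classifier, and it reports no path followed from it at a DFT level. The data set lists this step in the opposite direction: the side told here as the reactant is the one that it lists as the product, and the barrier told here is counted from the data set's own energies of the saddle point and of that side.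

B: How high is the barrier?

A: The calculation gives a barrier of 59.1 kcal/mol in electronic energy at B3LYP-D3/TZVP in the gas phase (above the reactant as the data set optimised it on its own). On the barrier: the blind forecast of 36.0 kcal/mol for the barrier in electronic energy at B3LYP-D3/TZVP in the gas phase (above the reactant as the data set optimised it on its own) lies 23.1 kcal/mol under the calculated value.

B: How do the two sides compare?

A: The calculation gives a reaction energy in electronic energy at B3LYP-D3/TZVP in the gas phase (between the molecules of the two sides, each as the data set optimised it on its own) that comes to -16.6 kcal/mol.

B: And the way back?

A: For the back reaction the calculation gives a 75.7 kcal/mol reverse barrier in electronic energy at B3LYP-D3/TZVP in the gas phase (above the product as the data set optimised it on its own).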